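In the step drawn as `CC(=O)c1ccc(/[C:7](=[N:9]\C)[N:2]=[N+:3]=[N-:8])cc1>>CC(=O)c1ccc(-[c:7]2[n:9](C)[n:8][n:3][n:2]2)cc1`, a methyl group sits on N9 and a benzene ring on C7, and that ring bears an acetyl group para to C7.

As drawn, from left to right, this step is an azide-tetrazole ring closure.

The reactant is an imidoyl azide, a single molecule in which C7 belongs to two nitrogen functions at once. Toward N9 it carries the double bond of an imine, and through N2 it carries an azide group. That azide group is a chain of three nitrogens, N2, N3 and N8, with N8 at its free end. The drawing places a formal positive charge on N3 and a formal negative charge on N8. N9 and N8 share no bond in the reactant; they stand at the two ends of a chain of five atoms, running N9, C7, N2, N3, N8. The product is also a single molecule, an isomer of the reactant, and it is a tetrazole: one ring of five atoms, four of them nitrogen and one of them carbon. N9-N8 is the one new bond on the product side, and it closes that ring. No bond between labelled atoms is gone. In a Kekulé drawing of the product, C7-N2 rises to a double bond and N9-C7 and N2-N3 each drop to a single bond. The product is drawn with no formal charges, and its methyl group stands on the ring nitrogen N9.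

A single level serves throughout, B3LYP-D3(BJ)/def2-SVP in the gas phase, for geometries and harmonic frequencies too; the two reaction energies told here are taken between the reactant and the product, each at its lowest located minimum, as the product side's energy less the reactant side's; the class is one in which one molecule becomes another; each species counts as an ideal gas at 1 atm, 298.15 K. The electronic reaction energy of this step, -18.1 kcal/mol, becomes -15.4 kcal/mol in free energy: the correction amounts to +2.7 kcal/mol. By itself the entropy term is +1.7 kcal/mol: no molecule is gained or lost, so little free motion is traded for vibration or back; zero-point energy and thermal enthalpy make up the other +1.0 kcal/mol of the correction. Leaving the class aside and counting all 14,077 computed steps in which one molecule becomes another, none larger than 26 non-hydrogen atoms, the correction has a median of 0.0 kcal/mol, and four in five lie between -1.7 kcal/mol and +2.8 kcal/mol; for any such step of a class not counted here the electronic reaction energy stands as the estimate; margin 2.8 kcal/mol. For the 401 steps counted in this class alone the correction has a median of +2.2 kcal/mol and spans +1.9 kcal/mol to +2.7 kcal/mol in four cases of five; the step told here stands at the upper end of that range. The reaction energy in free energy of a further step of this class is estimated by its electronic reaction energy plus 2.2 kcal/mol, the margin being 0.5 kcal/mol, that range's farthest reach from its median; such a margin covers the correction alone and says nothing of how accurate either reaction energy is. This step by the coarser rule: -18.1 kcal/mol unchanged, against -15.4 kcal/mol from the calculation, a gap of 2.7 kcal/mol, inside that rule's margin of 2.8 kcal/mol. With the class known, -18.1 kcal/mol plus 2.2 kcal/mol comes to -15.9 kcal/mol, which leaves 0.5 kcal/mol to the computed -15.4 kcal/mol, inside the class's margin of 0.5 kcal/mol; on this step the class's rule is the closer of the two.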